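Question: for the reaction `Fc1ccccc1[C:5]#[N+:7][S-:6].c1coc([C:3]#[CH:2])n1>>Fc1ccccc1-[c:5]1[n:7][s:6][c:3](-c2ncco2)[cH:2]1`, which bonds change, and how high is the barrier of this step?

Answer: C5 carries a phenyl ring with a fluorine on the ring carbon next to the point of attachment. C5 is triple-bonded to N7, which bears a formal positive charge, and N7 is bonded to S6, which bears a formal negative charge, so this reactant is a nitrile sulfide with a chain of three atoms. The other reactant is a terminal alkyne. C2 carries a hydrogen. C3 carries an oxazole ring, attached through the ring carbon that lies between the ring oxygen and the ring nitrogen. The two ends of the alkyne therefore differ, and the structure of the product tells which end meets which end of the chain.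

In the product, C5 is bonded to C2 and S6 is bonded to C3. The reaction as drawn thus pairs C5 with the hydrogen-bearing carbon and S6 with the carbon that bears the oxazole ring. C5-C2 forms and S6-C3 forms in the same step. The product is an isothiazole, a five-membered ring of three carbons, one nitrogen and one sulfur. Read around that ring, the sequence is C5, N7, S6, C3, C2, and back to C5. The fluorophenyl group stands on the ring carbon next to nitrogen, the oxazole ring stands on the ring carbon next to sulfur, and the hydrogen stays on C2 between them. C5-N7 and C2-C3, triple bonds as drawn in the reactants, are ring bonds in the product. Every atom of the two reactants stands in the product.

Each number in a solvent rests on single points at the gas-phase geometries, in electronic energy at B3LYP-D3(BJ)/def2-SVP, and is set against the gas phase; the barrier is counted from the complex of the two partners; up to 0.5 kcal/mol counts as about the same. For this step the calculation finds a barrier of 14.7 kcal/mol in the gas phase. In acetonitrile the conductor-like model raises the barrier by 0.6 kcal/mol and SMD raises it by 0.7 kcal/mol. In toluene the conductor-like model raises the barrier by 0.4 kcal/mol and SMD raises it by 0.6 kcal/mol: the first counts as about the same as in the gas phase. In the conductor-like model the barrier comes out about the same in acetonitrile and in toluene: 0.2 kcal/mol apart. The charges are IAO charges. The labelled atoms are C5, N7 and S6 of the nitrile sulfide and C2 and C3 of the alkyne, and the bonds that change at them are the new bonds C5-C2 and S6-C3 and the drawn triple bonds C5-N7 and C2-C3. At the transition state the labelled atoms bear 0.11 e more charge, signs aside, than at the reactant end of the path. In every 100 steps computed alike whose labelled atoms bear over 0.10 e more charge, signs aside, at the transition state, acetonitrile in the conductor-like model lowers the barrier in 64, raises it in 16 and leaves it about the same in 20: this step belongs to the 16 with the higher barrier; in SMD acetonitrile raises this step's barrier.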